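I start at the reactant end of the path, where the small ring is still closed. The step as drawn is `N#C[C:4]1(C#N)[CH2:5][N:7]1c1ccc(-c2ccncc2)cc1>>N#C[C-:4](C#N)[N+:7](c1ccc(-c2ccncc2)cc1)=[CH2:5]`. The step drawn here, read from left to right, is a ring opening of an aziridine to an azomethine ylide.

I read the left side atom by atom. The small ring has three members. Its atoms are C4, C5 and N7. C4 carries two cyano groups. C5 is a methylene carbon with two hydrogens. N7 carries an aryl group. That group is a benzene ring bearing a second six-membered ring with one nitrogen in it. The left side has no formal charges.

Now the right side. The small ring is gone. C4 and C5 are drawn apart. C4 carries a formal negative charge and keeps both cyano groups. N7 carries a formal positive charge and keeps its aryl group. N7 also keeps its bond to C4. C5 is now a methylene end on N7. The aryl group is drawn alike on both sides, and so are the cyano groups. I can set them aside and keep my eyes on the labelled atoms.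

So I write down the change. C4-C5 breaks. N7-C5 rises to a double bond. That settles what the drawing can tell me. I still have to place the transition state and find its height. For that I need the terms of the numbers. Energies are given in electronic energy at B3LYP-D3(BJ)/def2-SVP in the gas phase, unless something else is named, and a barrier is counted from the minimum at the reactant end of the path. The bond orders are of Wiberg's kind, in the IAO basis.

The path runs in one stage. That gives me a single climb to follow. The bond to follow is C4-C5, the one that breaks. What do C4 and C5 show at a point on the climb? At 27% of the stretch of the path in which the bonds change the electronic energy at B3LYP-D3(BJ)/def2-SVP in the gas phase is 16.1 kcal/mol above the minimum at the reactant end of the path, with C4-C5 at 1.75 Å (bond order 0.78).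

Where along the stretch does C4-C5 reach half of its change? C4-C5 reaches half of its change at 58% of the stretch of the path in which the bonds change.

Where does the transition state lie? The transition state comes at 64% of that stretch. Judged by how far the bond changes have come, the transition state is central.

How high does the path go? The calculation gives a barrier of 24.6 kcal/mol in electronic energy above the minimum at the reactant end of the path at B3LYP-D3(BJ)/def2-SVP in the gas phase. Beside it stands a barrier of 32.7 kcal/mol in electronic energy above the minimum at the reactant end of the path at ωB97M-V/def2-TZVP//B3LYP-D3(BJ)/def2-SVP in the gas phase.

I return to C4 and C5 once more. At 76% of the stretch of the path in which the bonds change the electronic energy at B3LYP-D3(BJ)/def2-SVP in the gas phase is 23.8 kcal/mol above the minimum at the reactant end of the path, with C4-C5 at 2.08 Å (bond order 0.41). The point at 76% of that stretch is not the path's end: its energy stands 24.7 kcal/mol above the minimum at the product end of the path. The step has a -0.9 kcal/mol reaction energy in electronic energy between the minima at the two ends of the path at B3LYP-D3(BJ)/def2-SVP in the gas phase. This step's reaction energy is better taken from ωB97M-V/def2-TZVP, which on the same geometries gives +7.1 kcal/mol. In electronic energy the step is therefore uphill, not downhill.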